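On seeing the two structures, the forecaster thought of the trifluoroacetyl group and of what it should do to the nitrogen that bears it. The reaction as drawn is `C[N+:3](=[CH2:7])[N-:9]C(=O)C(F)(F)F.Fc1ccc([C:1]#[CH:2])cc1>>C[N:3]1[CH2:7][C:1](c2ccc(F)cc2)=[CH:2][N:9]1C(=O)C(F)(F)F`. The step drawn here, read from left to right, is a 1,3-dipolar cycloaddition of an azomethine imine to an alkyne. Partner A is `[CH2:7]=[N+:3](C)[N-:9]C(=O)C(F)(F)F`, which bears N3, C7 and N9, and partner B is `[CH:2]#[C:1]c1ccc(F)cc1`, which bears C1 and C2.

Which atoms are involved? In partner A, N3 carries a methyl group and a formal positive charge, and it is double-bonded to the methylene carbon C7. N9 carries a formal negative charge and the trifluoroacetyl group. In partner B, C1 bears the fluorophenyl ring and C2 is the terminal carbon. Two bonds form, C7-C1 and N9-C2. C7-N3 drops to a single bond. C1-C2 is drawn triple on the left and double on the right. The product has a five-membered ring.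

How tight should the two new contacts be at the saddle point? The forecaster reasoned that the trifluoroacetyl group would leave N9 a poor nucleophile. It expected the largest acceptor character of the dipole at C7. The forecaster argued that the aryl alkyne should act as a modest donor and that C1 should pair with the electrophilic C7, though as a match of polarities this is probably mistaken, since the more nucleophilic end of such an alkyne is the terminal carbon, C2. It expected C7-C1 to be the shorter contact at the transition state. The forecaster reasoned that the amide nitrogen would commit only once the carbon-carbon interaction had built up some charge at C2, which should leave N9-C2 trailing.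

How high should the climb be? The forecaster judged an alkyne to be a less reactive partner than an alkene. It also expected the dipole to be deactivated toward a mildly donating alkyne. From these two points the forecaster inferred a figure for the barrier above the complex.

What should the saddle point look like? The forecaster reasoned that transition states of this type would have partially formed bonds, neither very long nor very short. It concluded that this one would be central.

Now the contacts themselves. The optimised transition state has C7-C1 at 2.17 Å at the transition state. The forecast of 2.25 Å for C7-C1 was 0.08 Å too long, which counts as a hit. For the other new bond, the same structure has N9-C2 at 2.30 Å. The forecast of 2.45 Å for N9-C2 was 0.15 Å too long, which counts as a hit. In the closed ring stand C7-C1 at 1.52 Å at the product end of the path and N9-C2 at 1.40 Å.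

The next question concerns bond orders. Charges are IAO charges and bond orders are Wiberg bond orders in the IAO basis, at B3LYP-D3(BJ)/def2-SVP. The two new bonds show a C7-C1 bond order of 0.35 at the transition state and an N9-C2 bond order of 0.25. The two bonds that stay in place show a C7-N3 bond order of 1.40 and a C1-C2 bond order of 2.45. C7-C1 has made 35% of its change in bond order, and N9-C2 has made 23% of its change in bond order. The two forming bonds have made 29% of their change in bond order on average. The blind forecast that the transition state would be central does not hold: the saddle point is early.

What of the charge on each partner at that point? The calculation places a net charge of 0.01 e on partner A at the transition state and a net charge of -0.01 e on partner B at the transition state.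

The frontier orbitals come next. Partner A has the HOMO of partner A at -7.0 eV at B3LYP-D3(BJ)/def2-SVP and the LUMO of partner A at -2.2 eV at B3LYP-D3(BJ)/def2-SVP. Partner B has the HOMO of partner B at -6.5 eV at B3LYP-D3(BJ)/def2-SVP and the LUMO of partner B at -1.1 eV at B3LYP-D3(BJ)/def2-SVP. The gap from the HOMO of partner A to the LUMO of partner B at B3LYP-D3(BJ)/def2-SVP, 5.8 eV, is larger than the gap from the HOMO of partner B to the LUMO of partner A at B3LYP-D3(BJ)/def2-SVP, 4.3 eV.

What does it cost to bring the partners into their saddle-point shapes? Energies are given in free energy (harmonic, 1 M) at ωB97M-V/def2-TZVP//B3LYP-D3(BJ)/def2-SVP in the gas phase and a barrier is counted from the complex of the two partners, unless something else is named. Partner A needs 15.8 kcal/mol of electronic energy to distort partner A into its transition-state shape at B3LYP-D3(BJ)/def2-SVP in the gas phase. Partner B calls for 11.3 kcal/mol of electronic energy to distort partner B into its transition-state shape at B3LYP-D3(BJ)/def2-SVP in the gas phase. Against these stands an electronic interaction energy of -19.5 kcal/mol between the two distorted partners at the transition state at B3LYP-D3(BJ)/def2-SVP in the gas phase. The 15.8 kcal/mol of electronic energy to distort partner A, the 11.3 kcal/mol of electronic energy to distort partner B and the electronic interaction energy of -19.5 kcal/mol between them add up to the barrier of 7.6 kcal/mol in electronic energy above the separated molecules at B3LYP-D3(BJ)/def2-SVP in the gas phase.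

Where does the path end? The step comes out with a -44.1 kcal/mol reaction energy at ωB97M-V/def2-TZVP//B3LYP-D3(BJ)/def2-SVP in the gas phase, in free energy (harmonic, 1 M), between the minima at the two ends of the path.

The last question is the height of the climb from the complex. The calculation gives a barrier of 20.8 kcal/mol at ωB97M-V/def2-TZVP//B3LYP-D3(BJ)/def2-SVP in the gas phase, in free energy (harmonic, 1 M), above the complex of the two partners. The blind forecast of 22.0 kcal/mol for the barrier in free energy (harmonic, 1 M) above the complex of the two partners at ωB97M-V/def2-TZVP//B3LYP-D3(BJ)/def2-SVP in the gas phase was 1.2 kcal/mol too high, which counts as a hit.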